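`c1ccc([C:7]2=[N:8][C@H:3](C3CC3)[CH2:6]2)cc1>>c1ccc([C:7](/[N:8]=[CH:3]\C2CC2)=[CH2:6])cc1`

`N#CC[C@@H:3]1[CH2:6][C:7](c2ccccc2)=[N:8]1>>N#CC/[CH:3]=[N:8]\[C:7](c1ccccc1)=[CH2:6]`

One class holds both reactions shown: taken from left to right as drawn, either one is a four-electron ring opening of a 1-azetine.

The cyclopropyl member and the cyanomethyl member share the same set of bond changes and the same phenyl group. On the left-hand side of each stands a four-membered ring of three carbon atoms and one nitrogen atom. In that ring C7 carries the phenyl group and a double bond to N8, C6 is a methylene carbon between C7 and C3, and C3 is bonded to N8. On the right-hand side of each stands an open chain with a methylene end, its atoms in the row C6, C7, N8, C3. The C6-C3 bond is gone. C6-C7 rises to a double bond, and N8-C3 rises to a double bond. C7-N8 drops to a single bond. The one group that is changed stands on C3: a cyclopropyl group in the cyclopropyl member, a cyanomethyl group in the cyanomethyl member. On both sides of each reaction this group is attached directly to C3, an atom whose bonds change. The attached atom of the cyanomethyl group is its methylene carbon, and the cyano group stands one carbon away from C3.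

A reaction energy is, for both members, the difference between the reactant and the product, each at its lowest located minimum, left-hand side subtracted from right-hand side; only the medium changes; the reaction energies stay electronic and at B3LYP-D3(BJ)/def2-SVP; reaction energies are ranked with their signs, the more negative being the lower, and not ranked at 1.0 kcal/mol or less apart; in the solvent model no structure is relaxed again: reactants and products stand as optimised in the gas phase. The cyclopropyl member has a reaction energy of -4.6 kcal/mol in the gas phase, the cyanomethyl member one of 0.5 kcal/mol; the difference comes to 5.1 kcal/mol, and the lower value belongs to the cyclopropyl member. In a conductor-like polarizable continuum model of acetonitrile the reaction energy of the cyclopropyl member is -3.8 kcal/mol and that of the cyanomethyl member 1.3 kcal/mol; the two differ by 5.1 kcal/mol, with the cyclopropyl member the lower. The difference, the cyanomethyl member's reaction energy less the cyclopropyl member's, is itself a reaction energy: that of a formal exchange, the cyanomethyl member's reaction run forwards and the cyclopropyl member's run backwards. The cyclopropyl member's reaction energy shifts by +0.8 kcal/mol between the gas phase and the conductor-like model of acetonitrile; the cyanomethyl member's shifts by +0.8 kcal/mol; the difference is +5.1 kcal/mol both times: unchanged to the tenth. From 264 reactions of this class 313 pairs were formed and counted: signs aside, the median is 0.9 kcal/mol for a reaction energy's shift and 0.4 kcal/mol for a difference's change, and 0.8 kcal/mol bounds the change in eight pairs out of ten; a lower member can be named in the gas phase in 232 pairs: in the conductor-like model of acetonitrile the same member is lower in 218, the other in none, and the call is too close in 14; the pairs counted for the class include this pair. On a further pair from this class, carry the difference in the gas phase over unchanged; eight times out of ten the difference in the conductor-like model of acetonitrile lies within 0.8 kcal/mol of that; in 218 of the 232 ranked pairs the lower member stays the same; for a single reaction energy the median shift is 0.9 kcal/mol: at least twice a difference's 0.4 kcal/mol; the 0.8 kcal/mol reflects how the differences scatter, not how accurate the continuum model is. In this pair the difference is the same to the tenth at both settings, within the rule's 0.8 kcal/mol; the cyclopropyl member stays the lower member, in the gas phase and in the conductor-like model of acetonitrile.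

How often such an estimate holds was counted on some computed cases of the class; for further cases it may hold less often.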